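Start with what you can read off the drawings, before any energy comes into it. The nitrogen molecule is `C/[N+:2]([CH2-:3])=[CH:1]/C`. N2 carries a positive formal charge and a methyl group, C3 carries a negative formal charge and two hydrogens, and C1 carries one hydrogen and a methyl group. The ester molecule is `COC(=O)C[C:5]#[CH:6]`. C6, at the end of the triple bond, carries one hydrogen, and C5 carries a methylene group that leads on to the ester group. So each molecule brings one substituted carbon and one unsubstituted carbon.

What can these two do? Both C1 and C3 can reach either end of the triple bond, so there are two orientations to consider. One is the substituted carbon at substituted carbon path, `C/[N+:2]([CH2-:3])=[CH:1]/C.COC(=O)C[C:5]#[CH:6]>>COC(=O)C[C:5]1=[CH:6][CH2:3][N:2](C)[C@@H:1]1C`: C1-C5 forms, C3-C6 forms, and the product is `COC(=O)CC1=CCN(C)[C@@H]1C`. The other is the substituted carbon at unsubstituted carbon path, `C/[N+:2]([CH2-:3])=[CH:1]/C.COC(=O)C[C:5]#[CH:6]>>COC(=O)C[C:5]1=[CH:6][C@@H:1](C)[N:2](C)[CH2:3]1`: C1-C6 forms, C3-C5 forms, and the product is `COC(=O)C[C:5]1=[CH:6][C@@H:1](C)[N:2](C)[CH2:3]1`. In both, C1-N2 drops to a single bond and the triple bond C5-C6 becomes a double bond. Each product has a ring of five atoms.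

Which way would you bet from the structures alone? The forecaster reasoned that the methyl group on C1 would push density onto that carbon. It reasoned that the substituent on C5 would polarize the empty orbital of the triple bond toward C6. The forecaster thought that C1 should pair with C6 and that C3 should pair with C5. It also expected the methyl group on C1 to meet only the hydrogen on C6 along that path. The forecaster argued that the other path would bring that methyl group up against the methylene on C5. The forecaster expected that the substituted carbon at unsubstituted carbon path would have the lower barrier.

The setting, unless another is named: electronic energy, ωB97M-V/def2-TZVP//B3LYP-D3(BJ)/def2-SVP, the gas phase, with a barrier measured from the separated molecules. On the barriers, the blind forecast that the substituted carbon at unsubstituted carbon path would have the lower barrier does not hold: the barrier in electronic energy above the separated molecules at ωB97M-V/def2-TZVP//B3LYP-D3(BJ)/def2-SVP in the gas phase on the substituted carbon at unsubstituted carbon path, -0.1 kcal/mol, and that on the substituted carbon at substituted carbon path, -0.7 kcal/mol, are about the same. How far apart are they? The barrier in electronic energy above the separated molecules at ωB97M-V/def2-TZVP//B3LYP-D3(BJ)/def2-SVP in the gas phase of the substituted carbon at substituted carbon path and that of the substituted carbon at unsubstituted carbon path lie 0.6 kcal/mol apart, which counts as about the same. The substituted carbon at substituted carbon path and the substituted carbon at unsubstituted carbon path lie too close to name a winner.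

Now what do you see at the two saddle points? On both paths the reacting atoms form a ring of five atoms there. By bond order is meant the Wiberg bond order in the IAO basis, by charge the IAO charge, at B3LYP-D3(BJ)/def2-SVP. The transition state is early in both paths.

Take the substituted carbon at substituted carbon path: C1-C5 at the transition state of the substituted carbon at substituted carbon path, 2.50 Å, is longer than C3-C6, 2.46 Å. How do its two new bonds compare in progress? At the transition state of the substituted carbon at substituted carbon path, C3-C6 and C1-C5 are about equally far along. Now turn to the substituted carbon at unsubstituted carbon path, where the partners of the new bonds are swapped: C1-C6 at the transition state of the substituted carbon at unsubstituted carbon path, 2.44 Å, is shorter than C3-C5, 2.52 Å, and at the transition state of the substituted carbon at unsubstituted carbon path, C1-C6 and C3-C5 are about equally far along.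

What about the charges on the carbons that meet? On the nitrogen molecule's side, the charge on C1 at the transition state of the substituted carbon at substituted carbon path, -0.14 e, is more negative than that at the transition state of the substituted carbon at unsubstituted carbon path, -0.11 e. At the other end of that molecule, the charge on C3 at the transition state of the substituted carbon at unsubstituted carbon path, -0.33 e, is more negative than that at the transition state of the substituted carbon at substituted carbon path, -0.30 e. On the ester molecule's side you find C5 with a charge of -0.08 e at the transition state of the substituted carbon at substituted carbon path and C6 with a charge of -0.25 e. The matching pair is C5 with a charge of -0.07 e at the transition state of the substituted carbon at unsubstituted carbon path and C6 with a charge of -0.27 e.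

And the products at the end of each path? The reaction energy in electronic energy between the separate, relaxed molecules of the two sides at ωB97M-V/def2-TZVP//B3LYP-D3(BJ)/def2-SVP in the gas phase on the substituted carbon at unsubstituted carbon path, -87.2 kcal/mol, and that on the substituted carbon at substituted carbon path, -87.5 kcal/mol, are about the same. Finally, here are the two barriers once more: the barrier in electronic energy above the separated molecules at B3LYP-D3(BJ)/def2-SVP in the gas phase on the substituted carbon at unsubstituted carbon path, -3.2 kcal/mol, and that on the substituted carbon at substituted carbon path, -4.0 kcal/mol, are about the same.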